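`N#Cc1cccc([C:8]2=[CH:10][CH2:6][S:1](=O)(=O)[CH2:5][CH:9]=[CH:4]2)c1>>N#Cc1cccc(/[C:8]([CH:10]=[CH2:6])=[CH:4]/[CH:9]=[CH2:5])c1.O=[S:1]=O`

`O=[N+]([O-])[C:8]1=[CH:10][CH2:6][S:1](=O)(=O)[CH2:5][CH:9]=[CH:4]1>>O=[N+]([O-])/[C:8]([CH:10]=[CH2:6])=[CH:4]/[CH:9]=[CH2:5].O=[S:1]=O`

Taken from left to right as drawn, the one reaction is a cheletropic loss of sulfur dioxide from a 2,7-dihydrothiepine 1,1-dioxide to a hexa-1,3,5-triene whose middle double bond is cis along the chain and so is the other.

One group is swapped between the two structures: the 3-cyanophenyl member carries a 3-cyanophenyl ring on C8, and the nitro member carries a nitro group there. The left-hand side of each reaction is one molecule, a seven-membered ring of C8, C10, C6, S1, C5, C9 and C4, with two oxygens on S1. The right-hand side is two molecules: sulfur dioxide, made of S1 and its oxygens, and an open chain of six carbons running C6, C10, C8, C4, C9, C5. The bond changes are the same in both members. C6-S1 and C5-S1 break, so the ring is opened. C6-C10 rises to a double bond, C8-C4 rises to a double bond, and C9-C5 rises to a double bond. C10-C8 drops to a single bond, and C4-C9 drops to a single bond. The changed group sits directly on C8, an atom whose bonds change. In the ring, C8 lies two bonds from C6 by way of C10. In the chain, the group stands on one carbon of the new C8-C4 double bond. The nitro member joins the group to C8 through nitrogen; the 3-cyanophenyl member joins it through a ring carbon, with the cyano group meta to C8.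

A difference of 1.0 kcal/mol or less is too close to call; above that, the lower reaction energy is the more negative or less positive one; reactants and products keep the structures optimised at B3LYP-D3(BJ)/def2-SVP, where their harmonic frequencies are computed as well; right-hand side less left-hand side, taken between the separate, relaxed molecules of the two sides: that is either member's reaction energy; the reaction energies compared come from the single level B3LYP-D3(BJ)/def2-SVP, for the gas phase; free energy is meant at 298.15 K, with each molecule as an ideal gas at 1 atm; one molecule ends as two in both reactions: translation and rotation are gained at the cost of vibration, a gain of entropy that the free energy counts and the electronic energy does not.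

The reaction energies in electronic energy are 13.1 kcal/mol (the 3-cyanophenyl member) and 12.0 kcal/mol (the nitro member); the two differ by 1.1 kcal/mol, with the nitro member the lower.

In free energy the 3-cyanophenyl member shows a reaction energy of -4.8 kcal/mol, the nitro member one of -5.9 kcal/mol: the nitro member is lower in reaction energy by 1.1 kcal/mol.

On paper, the nitro member's reaction forwards and the 3-cyanophenyl member's backwards add up to an exchange, whose energy is the nitro member's reaction energy less the 3-cyanophenyl member's.

Between electronic energy and free energy the shifts in reaction energy are -17.9 kcal/mol for the 3-cyanophenyl member, -17.9 kcal/mol for the nitro member: the difference stays at -1.1 kcal/mol, the same to the tenth.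

For this class the count runs over 128 pairs, which draw on 92 reactions: 0.3 kcal/mol is the median size of a difference's change, 17.9 kcal/mol that of a reaction energy's shift; in eight pairs out of ten the change is 0.7 kcal/mol or less; ranking is possible in electronic energy for 82 pairs: in free energy the ranking comes out the same in 75, opposite in none, too close to call in 7; this pair is part of that count.

For one more pair from the class, the difference in free energy can be put equal to the one in electronic energy, a rule that is off by 0.7 kcal/mol or less eight times out of ten; the lower member stays the lower in 75 of 82 pairs that can be ranked; the 0.3 kcal/mol of a difference compares with 17.9 kcal/mol for a reaction energy on its own: at least double; the counts compare one setting with the other and give no verdict on the harmonic treatment.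

In this pair the difference is the same to the tenth at both settings, within the rule's 0.7 kcal/mol; the ranking is the same both times: the nitro member lies lower in electronic energy and in free energy.

How often such an estimate holds was counted on some computed cases of the class; for further cases it may hold less often.

With the geometries unchanged, a better level, ωB97M-V/def2-TZVP, gives electronic reaction energies of +21.0 kcal/mol for the 3-cyanophenyl member and +21.0 kcal/mol for the nitro member. By those values the two reaction energies are too close to rank. In free energy, by the same corrections as above, they become +3.1 kcal/mol for the 3-cyanophenyl member and +3.1 kcal/mol for the nitro member, so there the two reaction energies are too close to rank. In free energy each step is therefore uphill, not downhill.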